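In `C[CH:3](C)C`, C3 carries three methyl groups and H3. In `N[NH:5][CH:2]=O`, N5 carries an amino group, a hydrogen of its own and the formyl carbon C2, and C2 in turn carries a doubly bonded oxygen and a hydrogen. On the other side of the arrow stand `C[C:3](C)(C)[CH:2]=O` and `N[NH2:5]`. There C3 has the formyl group in place of H3, and N5 has the former H3 in place of the formyl group.

Which bonds have to change? C3-H3 breaks and N5-C2 breaks, while C3-C2 forms and H3-N5 forms. At the transition state the reacting atoms C3, H3, N5 and C2 form a ring of four atoms.

How hard should such an exchange be? The forecaster reasoned that the C3-H3 bond on a tertiary carbon would be strong and essentially nonpolar. It reasoned that the amide bond between N5 and C2 would be reinforced by lone-pair delocalization from N5 into the carbonyl. It thought that the amino group on N5 would feed further electron density into the same nitrogen. The forecaster argued that C3 would be no nucleophile and that the electrophilic formyl carbon would find it a poor partner. It assumed that the gas phase would offer no stabilization of any charge separation. The forecaster concluded that nothing in these structures would help the step. It guessed a figure for the barrier from this reasoning.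

What should the four bonds do relative to one another? The forecaster reasoned that the light H3 would bridge C3 and N5 at the least geometric cost. It concluded that H3-N5 would change before C3-C2. One would then expect a path in two stages. The forecaster argued that much bond breaking would have to be paid for before the new carbon-carbon bond returned any energy. It concluded that the transition state would be late.

From here on the numbers belong to the calculation. What follows is electronic energy at B3LYP-D3(BJ)/def2-SVP in the gas phase wherever nothing else is named, with each barrier counted from the complex of the two partners. The charges are IAO charges and the bond orders are of Wiberg's kind, in the IAO basis.

What do the four reacting atoms look like on the climb? 25% into the stretch of the path in which the bonds change, the electronic energy at B3LYP-D3(BJ)/def2-SVP in the gas phase stands at 58.9 kcal/mol above the complex of the two partners; C3-C2 is 2.23 Å long (bond order 0.12), H3-N5 is 1.57 Å long (0.09), C3-H3 is 1.13 Å long (0.67), N5-C2 is 1.55 Å long (0.87).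

The next thing to find on the path is the saddle point. Where does the transition state lie? The transition state comes at 33% of the stretch of the path in which the bonds change. The ring of four atoms at that place can be read bond by bond. At the transition state, C3-H3 is further along than N5-C2, and N5-C2 and C3-C2 are about equally far along at the transition state. At the transition state, C3-C2 is less advanced than C3-H3. The position of the saddle point: the blind forecast that the transition state would be late does not hold: judged by how far the bond changes have come, the transition state is central.

How high does the saddle point stand? The calculation gives a barrier in electronic energy above the complex of the two partners at B3LYP-D3(BJ)/def2-SVP in the gas phase that comes to 80.7 kcal/mol. Beside it stands a barrier in electronic energy above the complex of the two partners at ωB97M-V/def2-TZVP//B3LYP-D3(BJ)/def2-SVP in the gas phase that comes to 83.2 kcal/mol. The blind forecast of 75.0 kcal/mol for the barrier in electronic energy above the complex of the two partners at B3LYP-D3(BJ)/def2-SVP in the gas phase came out 5.7 kcal/mol too low.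

Do the bonds change together or one after the other? The two bonds to H3 come up for a look here. For these, C3-H3 reaches half of its change at 29% of the stretch of the path in which the bonds change, and H3-N5 reaches half of its change at 32% of that stretch. Along the path C3-H3 and H3-N5 change together. The two bonds to C2 are the other pair to read. For this pair, C3-C2 reaches half of its change at 36% of the stretch of the path in which the bonds change, and N5-C2 reaches half of its change at 46% of that stretch. The sequence: the blind forecast that H3-N5 would change before C3-C2 along the path stays open: the calculation does not settle it. The forecast that the path would run in two stages does not hold: the path runs in one stage.

What is left to see on the far side of the saddle point? The bond to watch there is the one that still ties the formyl carbon to the nitrogen, next to the three others. 49% into the stretch of the path in which the bonds change, the electronic energy at B3LYP-D3(BJ)/def2-SVP in the gas phase stands at 59.0 kcal/mol above the complex of the two partners; C3-C2 is 2.01 Å long (bond order 0.68), H3-N5 is 1.03 Å long (0.88), C3-H3 is 2.22 Å long (0.00), N5-C2 is 1.66 Å long (0.64).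

The point at 49% of that stretch is not the path's end: its energy stands 39.5 kcal/mol above the minimum at the product end of the path. The calculation puts the whole step at a reaction energy in electronic energy between the minima at the two ends of the path at B3LYP-D3(BJ)/def2-SVP in the gas phase that comes to 19.5 kcal/mol.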